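Student: How high is the barrier for closing `C/C(N)=C(/C)CC(=O)O` to `C[C@]12C[C@@]1(O)O[C@]2(C)N` in one step, and what does the transition state look like?

Tutor: Let us begin where a forecaster began who saw only the drawn structures. The forecaster thought of an addition of one double bond across another within a single molecule. In the labelled reaction `C/[C:3](N)=[C:2](/C)C[C:1](O)=[O:8]>>C[C@:3]1(N)[O:8][C@:1]2(O)C[C@@:2]21C` you can follow the atoms yourself. C1-C2 forms and C3-O8 forms. C3-C2 drops to a single bond, and C1-O8 drops to a single bond as well. C1 and C2 are already linked through one methylene carbon, so the new C1-C2 bond closes a ring of three atoms. O8 and C3 complete a second ring of four atoms that shares the C1-C2 edge with it.

The forecaster reasoned that the amino group on C3 should make C2 the attacking end of the alkene. It reasoned that C2 would go for the carbonyl carbon C1, and that O8 would then have to close onto C3. The forecaster therefore expected C1-C2 to be close to its final length at the transition state, and it expected C3-O8 to be still long there. The forecaster argued that the tether of one methylene carbon should force the geometry toward that of the product. It also thought that the product would lie high in energy, and that this would push the transition state further toward the product side; the forecaster concluded that the transition state would be late. For the barrier, the forecaster judged that a four-centre closure building two small rings at once should be costly, and it thought that the pairing of the two polar partners would take something off that cost.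

Now to the calculation, starting with geometry. At the saddle point the reacting atoms C1, C2, C3 and O8 form a ring of four atoms. The optimised structure has C1-C2 measuring 1.64 Å at the transition state, to be set beside C1-C2 measuring 1.52 Å at the product end of the path. On this carbon-carbon distance: the blind forecast of 1.75 Å for C1-C2 at the transition state is 0.11 Å longer than the calculated value and counts as a hit. The other new contact appears with C3-O8 measuring 2.08 Å, and the path ends with C3-O8 measuring 1.49 Å at the product end of the path. The blind forecast of 2.05 Å for C3-O8 at the transition state is 0.03 Å shorter than the calculated value and counts as a hit.

How far have the bonds come in electronic terms? A word on definitions: the charges are IAO charges and the bond orders are of Wiberg's kind, in the IAO basis, at B3LYP-D3(BJ)/def2-SVP. By that count, C1-C2 stands at 75% of its change in bond order at the transition state, while C3-O8 stands at 33% of its change in bond order. For the pair, on average the two forming bonds stand at 54% of their change in bond order. Regarding the place of the saddle point along the path, the blind forecast that the transition state would be late does not hold: this is a central transition state.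

That leaves your question about the height. The convention comes before any energy: unless something else is named, an energy here is an electronic energy at ωB97M-V/def2-TZVP on geometries from B3LYP-D3(BJ)/def2-SVP in the gas phase, and a barrier is counted from the minimum at the reactant end of the path. Between its two end points the step shows a reaction energy of 41.5 kcal/mol in electronic energy between the minima at the two ends of the path at ωB97M-V/def2-TZVP//B3LYP-D3(BJ)/def2-SVP in the gas phase. Three functionals were tried on the same geometries. One of them yields a barrier of 62.4 kcal/mol in electronic energy above the minimum at the reactant end of the path at B3LYP-D3(BJ)/def2-SVP in the gas phase. Another yields a barrier of 61.7 kcal/mol in electronic energy above the minimum at the reactant end of the path at M06-2X/def2-TZVP//B3LYP-D3(BJ)/def2-SVP in the gas phase. The reference method puts the climb at a barrier of 60.5 kcal/mol in electronic energy above the minimum at the reactant end of the path at ωB97M-V/def2-TZVP//B3LYP-D3(BJ)/def2-SVP in the gas phase. As for the height, the blind forecast of 48.0 kcal/mol for the barrier in electronic energy above the minimum at the reactant end of the path at ωB97M-V/def2-TZVP//B3LYP-D3(BJ)/def2-SVP in the gas phase lies 12.5 kcal/mol under the calculated value.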